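`CC/[CH:7]=[CH:1]\[CH:3]=[CH2:9].CN(C)C(=O)[C:6]#[CH:8]`

Look at the ring of six reacting atoms at the saddle point: C7, C1, C3, C9, C6 and C8. Where do those atoms come from? Read the step as drawn: `CC/[CH:7]=[CH:1]\[CH:3]=[CH2:9].CN(C)C(=O)[C:6]#[CH:8]>>CC[C@H:7]1[CH:1]=[CH:3][CH2:9][C:6](C(=O)N(C)C)=[CH:8]1`. Four of the six, C7, C1, C3 and C9, belong to the chain with the ethyl group on C7. The other two, C6 and C8, are the alkyne carbons of the partner, and the dimethylamide group stands on C6.

What must change? C9-C6 forms and C7-C8 forms. C3-C1 rises to a double bond, and C9-C3 and C1-C7 each drop to a single bond. C6-C8 is drawn triple on the left and double on the right. The step drawn here, read from left to right, is a Diels-Alder reaction with an alkyne as the dienophile. Turning an acyl group about its bond to the alkyne carbon can give more than one saddle point, and only one of them is given here, so its barrier is not shown to be the lowest; a check of eight reactions of amide, aldehyde, trifluoromethyl ketone and diester alkynes (b3lyp-d3bj with def2-svp, up to five starts each) found two to four, the two lowest about the same in height on six, close on two.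

Now the energies. The saddle point and the minima on both sides were optimised at B3LYP-D3(BJ)/def2-SVP, and each other level here is a single point on those geometries. How high is the barrier, and how far does its number differ from one level to another? What follows is electronic energy at B3LYP-D3(BJ)/def2-SVP in the gas phase, with each barrier counted from the separated molecules, wherever nothing else is named.

Take a step in basis set to begin with. From B3LYP-D3(BJ)/def2-SVP to B3LYP-D3(BJ)/def2-TZVP//B3LYP-D3(BJ)/def2-SVP the barrier, counted from the separated molecules, rises by 3.2 kcal/mol; both barriers are in electronic energy in the gas phase. Now take another functional on that basis set. From B3LYP-D3(BJ)/def2-SVP to M06-2X/def2-TZVP//B3LYP-D3(BJ)/def2-SVP the barrier, counted from the separated molecules, rises by 6.3 kcal/mol; both barriers are in electronic energy in the gas phase. What about a third functional, on the basis set of the geometry's own level? From B3LYP-D3(BJ)/def2-SVP to PBE0-D3(BJ)/def2-SVP//B3LYP-D3(BJ)/def2-SVP the barrier, counted from the separated molecules, falls by 1.4 kcal/mol; both barriers are in electronic energy in the gas phase. The series closes with one more functional, paired with its own basis set. From B3LYP-D3(BJ)/def2-SVP to ωB97X-D/6-311+G(d,p)//B3LYP-D3(BJ)/def2-SVP the barrier, counted from the separated molecules, rises by 6.3 kcal/mol; both barriers are in electronic energy in the gas phase.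

Those are the shifts; what are the barriers themselves? Level after level on the same structures (the saddle point and the minima on both sides, from B3LYP-D3(BJ)/def2-SVP), the barrier in electronic energy above the separated molecules in the gas phase reads 17.3 kcal/mol at B3LYP-D3(BJ)/def2-SVP, 20.5 kcal/mol at B3LYP-D3(BJ)/def2-TZVP, 23.6 kcal/mol at M06-2X/def2-TZVP, 15.9 kcal/mol at PBE0-D3(BJ)/def2-SVP and 23.6 kcal/mol at ωB97X-D/6-311+G(d,p).

Now turn to the product side. What reaction energy goes with these same structures, level by level? You start from a -66.6 kcal/mol reaction energy between the separate, relaxed molecules of the two sides, in electronic energy at B3LYP-D3(BJ)/def2-SVP in the gas phase. Next stands a -58.3 kcal/mol reaction energy between the separate, relaxed molecules of the two sides, in electronic energy at B3LYP-D3(BJ)/def2-TZVP//B3LYP-D3(BJ)/def2-SVP in the gas phase. The third level in the series brings a -62.3 kcal/mol reaction energy between the separate, relaxed molecules of the two sides, in electronic energy at M06-2X/def2-TZVP//B3LYP-D3(BJ)/def2-SVP in the gas phase. The fourth has a -76.6 kcal/mol reaction energy between the separate, relaxed molecules of the two sides, in electronic energy at PBE0-D3(BJ)/def2-SVP//B3LYP-D3(BJ)/def2-SVP in the gas phase. And the series closes with a -66.4 kcal/mol reaction energy between the separate, relaxed molecules of the two sides, in electronic energy at ωB97X-D/6-311+G(d,p)//B3LYP-D3(BJ)/def2-SVP in the gas phase.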